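`Cl[c:5]1o[cH:9][cH:3][cH:4]1.N#C/[CH:1]=[CH:2]/C#N`

Two new bonds have to be made: C5-C1 forms and C9-C2 forms. The partners are the furan `Cl[c:5]1[cH:4][cH:3][cH:9]o1`, whose C5 carries the chlorine, and the alkene `N#C/[CH:1]=[CH:2]/C#N`, whose C1 and C2 each carry a cyano group. With labels the step is `Cl[c:5]1o[cH:9][cH:3][cH:4]1.N#C/[CH:1]=[CH:2]/C#N>>N#C[C@@H:1]1[C@@:5]2(Cl)O[C@H:9]([CH:3]=[CH:4]2)[C@H:2]1C#N`.

What happens to the bonds in between? Within the furan, C5-C4 drops to a single bond and C3-C9 drops to a single bond, while C4-C3 rises to a double bond. In the alkene, C1-C2 drops to a single bond. The reacting atoms form a ring of six atoms at the saddle point, and the oxygen ends up as a bridge from C5 to C9 in the product `N#C[C@@H]1[C@H]2C=C[C@](Cl)(O2)[C@H]1C#N`.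

How high is the climb to that saddle point? An energy needs a convention: the level is ωB97M-V/def2-TZVP//B3LYP-D3(BJ)/def2-SVP in the gas phase and the energies are given in electronic energy, unless something else is named; a barrier is counted from the separated molecules. On that convention the calculation gives a 15.4 kcal/mol barrier in electronic energy above the separated molecules at ωB97M-V/def2-TZVP//B3LYP-D3(BJ)/def2-SVP in the gas phase.

From where else can the count begin? The same saddle point also stands behind a 21.5 kcal/mol barrier in electronic energy above the complex of the two partners at ωB97M-V/def2-TZVP//B3LYP-D3(BJ)/def2-SVP in the gas phase.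

How far apart do the two zeros lie at the level of the geometries? Here counted from the complex of the two partners the barrier in electronic energy at B3LYP-D3(BJ)/def2-SVP in the gas phase is 8.1 kcal/mol higher than counted from the separated molecules. Keep basis-set superposition in mind: with a double-zeta basis, partners that sit close use each other's basis functions, so the complex and the saddle point both come out a few kcal/mol too low relative to the separated molecules.

What do other levels make of the same geometries? Side by side, on the geometries optimised at B3LYP-D3(BJ)/def2-SVP, the saddle point's and those of the minima on both sides, the barrier in electronic energy above the separated molecules in the gas phase comes to 13.4 kcal/mol at B3LYP-D3(BJ)/def2-SVP, 9.3 kcal/mol at PBE0-D3(BJ)/def2-SVP, 12.0 kcal/mol at PBE0-D3(BJ)/def2-TZVP, 18.6 kcal/mol at ωB97X-D/def2-TZVP and 15.4 kcal/mol at ωB97M-V/def2-TZVP.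

How does each stand against the geometry's own level? For one of them, in electronic energy in the gas phase, the change from B3LYP-D3(BJ)/def2-SVP to PBE0-D3(BJ)/def2-SVP//B3LYP-D3(BJ)/def2-SVP lowers the barrier, counted from the separated molecules, by 4.1 kcal/mol. With the other basis, in electronic energy in the gas phase, the change from B3LYP-D3(BJ)/def2-SVP to PBE0-D3(BJ)/def2-TZVP//B3LYP-D3(BJ)/def2-SVP lowers the barrier, counted from the separated molecules, by 1.4 kcal/mol. For a further functional, in electronic energy in the gas phase, the change from B3LYP-D3(BJ)/def2-SVP to ωB97X-D/def2-TZVP//B3LYP-D3(BJ)/def2-SVP raises the barrier, counted from the separated molecules, by 5.2 kcal/mol.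

What does a surrounding medium do to the number? For acetonitrile, going from the gas phase to a conductor-like polarizable continuum model of acetonitrile at B3LYP-D3(BJ)/def2-SVP, in electronic energy, lowers the barrier, counted from the separated molecules, by 1.2 kcal/mol. In the other model of the same solvent, going from the gas phase to the SMD (solvation model based on density) continuum model of acetonitrile at B3LYP-D3(BJ)/def2-SVP, in electronic energy, lowers the barrier, counted from the separated molecules, by 1.1 kcal/mol.

And toluene? In the first model, going from the gas phase to a conductor-like polarizable continuum model of toluene at B3LYP-D3(BJ)/def2-SVP, in electronic energy, moves the barrier, counted from the separated molecules, by 0.7 kcal/mol, which counts as about the same. In the second, going from the gas phase to the SMD (solvation model based on density) continuum model of toluene at B3LYP-D3(BJ)/def2-SVP, in electronic energy, moves the barrier, counted from the separated molecules, by 0.1 kcal/mol, which counts as about the same.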